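`CC(=O)[C@@]1(C)C[C@H:6]2[CH:7]=[N:8][C@:2]1(C)[N:9]=[N:4]2`

The bonds to be broken carry the labels C2-N9 and N4-C6 in `CC(=O)[C@@]1(C)C[C@H:6]2[CH:7]=[N:8][C@:2]1(C)[N:9]=[N:4]2>>CC(=O)[C@@]1(C)C[CH:6]=[CH:7][N:8]=[C:2]1C.[N:4]#[N:9]`. The step drawn here, read from left to right, is a retro-Diels-Alder loss of dinitrogen from the bicyclic adduct of an azine and an alkene.

The reactant `CC(=O)[C@@]1(C)C[C@H:6]2[CH:7]=[N:8][C@:2]1(C)[N:9]=[N:4]2` is a single neutral molecule built on two ring-junction carbons, C2 and C6, joined by three bridges of two atoms each. One bridge is the pair N9 and N4, linked by a nitrogen-nitrogen double bond, with N9 on C2 and N4 on C6. The second is the pair N8 and C7, linked by the carbon-nitrogen double bond C7-N8, with N8 on C2 and C7 on C6. The third bridge holds two unlabelled carbons: a methylene on C6 and a quaternary carbon on C2. Any two of the bridges make up a six-membered ring with C2 and C6, which gives three such rings. C2 bears a methyl group, and C6 and C7 bear one hydrogen each. The quaternary carbon carries a methyl group and an acetyl group.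

In this step C2-N9 breaks and N4-C6 breaks. No two atoms that stand apart in the reactant are joined in the products. The other four bonds change order: N9-N4 rises to a triple bond, C2-N8 rises to a double bond, C6-C7 rises to a double bond, and C7-N8 drops to a single bond. N4 and N9 leave as dinitrogen, `N#N`. What remains is `CC(=O)[C@@]1(C)C[CH:6]=[CH:7][N:8]=[C:2]1C`, one six-membered ring with N8 as its single nitrogen atom, and the quaternary carbon is its one stereocentre.

B3LYP-D3(BJ)/def2-SVP for energies, geometries and harmonic frequencies alike, an ideal gas at 298.15 K and 1 atm; in this class one molecule passes through the saddle point, and barriers count from the reactant at its lowest located minimum. Added here are the changes in zero-point energy and thermal enthalpy and the entropy term, which is minus the temperature times the change in entropy. 6.9 kcal/mol in electronic energy, 4.7 kcal/mol in free energy: a correction of -2.2 kcal/mol. The entropy term alone comes to -0.6 kcal/mol: a single molecule keeps its translation and nearly all its rotation on the way to the saddle point. Four in five of 214 counted reactions of the class show a correction from -2.4 kcal/mol to -1.9 kcal/mol, median -2.2 kcal/mol; here it lies inside that range. A margin of 0.3 kcal/mol around the electronic barrier less 2.2 kcal/mol took in at least four in five of these reactions: keep it for a further reaction. Here: 6.9 kcal/mol less 2.2 kcal/mol leaves 4.7 kcal/mol, against 4.7 kcal/mol computed: 0.0 kcal/mol apart, inside the margin.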